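Notes to self on this rearrangement, starting from the drawing. The reactant is `CC(=O)O/[CH:6]=[CH:8]\[CH2:7][O:3][CH:2]=[CH2:1]`. O3 sits between a vinyl group (C2 and C1) and the methylene carbon C7. C7 is attached to C8, and C8 is double-bonded to C6. C6 carries the oxygen of an acetate ester, and the alkene between C8 and C6 is drawn cis. The product is `CC(=O)O[C@@H:6]([CH2:1][CH:2]=[O:3])[CH:8]=[CH2:7]`: an aldehyde at C2 and O3, a terminal vinyl group made of C8 and C7, and C6 as a stereocentre still holding the acetate.

Reading the two drawings against each other gives the bond list. C1-C6 forms. O3-C7 breaks. C2-O3 rises to a double bond and C7-C8 rises to a double bond. C1-C2 drops to a single bond and C8-C6 drops to a single bond. The reacting atoms make a ring of six atoms at the transition state, and the shape on this path is boat.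

What would one expect from the structures alone? The forecaster reasoned that the boat arrangement should cost extra energy over a chair. It thought the acetate oxygen on C6 would support positive character growing on the allyl part as the carbon-oxygen bond loosens. The forecaster reasoned that this would let the breaking bond run ahead of the forming one, and that it should also keep the barrier from going above that of a plain boat. The forecaster mistakenly pictured the two fragments staying tied through the oxygen throughout (that tie, O3-C7, is the bond that breaks), so it expected a single transition state with no intermediate. The forecaster judged that breaking and forming would both be partly developed at the top, and it thought the pay-off from the new carbonyl group should not shift the top toward either end.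

Now the computed path, from the reactant end onward. Conventions, stated once: unless something else is named, an energy here is an electronic energy at B3LYP-D3(BJ)/def2-SVP in the gas phase, and a barrier is counted from the minimum at the reactant end of the path; and by bond order is meant the Wiberg bond order in the IAO basis.

The place to look on the way up is the pair O3-C7 and C1-C6: at 27% of the stretch of the path in which the bonds change the electronic energy at B3LYP-D3(BJ)/def2-SVP in the gas phase is 30.2 kcal/mol above the minimum at the reactant end of the path, with C1-C6 at 2.60 Å (bond order 0.13), O3-C7 at 1.86 Å (0.55). Next, check the same two bonds past the top of the profile, where at 50% of that stretch the energy is 32.0 kcal/mol, with C1-C6 at 2.36 Å (bond order 0.37), O3-C7 at 2.13 Å (0.25).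

Where is the top itself? In the calculation, the transition state comes at 42% of the stretch of the path in which the bonds change. The blind forecast that the transition state would be central holds: judged by how far the bond changes have come, the transition state is central.

Do the two bonds move as a pair? On the sequence: the forecast that O3-C7 would change before C1-C6 along the path holds: along the path O3-C7 changes before C1-C6.

As for the number of stages, the forecast that the path would run in one stage holds: the path has a single stage.

How high is the climb? The path's own profile has a barrier of 32.8 kcal/mol in electronic energy above the minimum at the reactant end of the path at B3LYP-D3(BJ)/def2-SVP in the gas phase. A single-point energy on the same geometries yields a barrier of 38.6 kcal/mol in electronic energy above the minimum at the reactant end of the path at ωB97M-V/def2-TZVP//B3LYP-D3(BJ)/def2-SVP in the gas phase. For the height, the blind forecast of 30.0 kcal/mol for the barrier in electronic energy above the minimum at the reactant end of the path at B3LYP-D3(BJ)/def2-SVP in the gas phase came out 2.8 kcal/mol too low.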